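What stands on the reacting atoms, as drawn? In `[Cl:6][C:5][Cl:1].COC(=O)OC(C)(C)[C:4]#[CH:3]>>COC(=O)OC(C)(C)[C:4]1=[CH:3][C:5]1([Cl:6])[Cl:1]`, C3 holds one hydrogen, C5 holds two chlorines, and C4 holds a carbon bearing two methyl groups and the methoxycarbonyloxy group. The second alkyne, `[CH:3]#[C:4]C(C)(C)CC`, has an ethyl group in that place, and nothing else in the drawing differs. So the change stands on no reacting atom; it sits on the carbon next to C4. The bonds that must form are C5-C3 and C5-C4, in both reactions.

What should a group at that distance do to the barrier? The forecaster reasoned that the carbene would draw on the occupied pi electrons of the alkyne. It reasoned that anything pulling density out of them should raise the barrier. The forecaster judged the oxygen of the methoxycarbonyloxy group to be strongly withdrawing. The forecaster thought the ethyl group mildly donating. The carbon between the oxygen and the triple bond was expected to weaken the pull. The forecaster expected the ethyl member to have the lower barrier, and it guessed a size for the gap.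

Unless something else is named, an energy here is an electronic energy at ωB97M-V/def2-TZVP on geometries from B3LYP-D3(BJ)/def2-SVP in the gas phase and a barrier is counted from the separated molecules. The blind forecast that the ethyl member would have the lower barrier holds: the barrier in electronic energy above the separated molecules at ωB97M-V/def2-TZVP//B3LYP-D3(BJ)/def2-SVP in the gas phase for the methoxycarbonyloxy member, 3.0 kcal/mol, is higher than that for the ethyl member, 1.9 kcal/mol. As to the size of the gap, the blind forecast of 1.5 kcal/mol for the gap by which the ethyl member would lie below the other, both barriers taken in electronic energy above the separated molecules at ωB97M-V/def2-TZVP//B3LYP-D3(BJ)/def2-SVP in the gas phase, came out 0.4 kcal/mol too large, which counts as a hit. In the calculation, the barrier in electronic energy above the separated molecules at ωB97M-V/def2-TZVP//B3LYP-D3(BJ)/def2-SVP in the gas phase of the ethyl member lies 1.1 kcal/mol below that of the methoxycarbonyloxy member.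

Where in the transition states can the change be seen? Charges are IAO charges and bond orders are Wiberg bond orders in the IAO basis, at B3LYP-D3(BJ)/def2-SVP. The transition state is early in both members. C4 bears the carbon that carries the change. The next bond to ask about is C5-C4. The two members are about the same in the C5-C4 distance and the charge on C5, all at the transition state. What, then, of each member's two distances? C5-C4 at the transition state of the methoxycarbonyloxy member, 2.18 Å, is shorter than C5-C3, 2.61 Å. C5-C4 at the transition state of the ethyl member, 2.20 Å, is shorter than C5-C3, 2.56 Å.

And the bond to the terminal carbon, taken across the pair? C5-C3 at the transition state of the ethyl member, 2.56 Å, is shorter than that bond at the transition state of the methoxycarbonyloxy member, 2.61 Å. For the ethyl member one more question can be answered, how evenly its two bonds have come: at the transition state of the ethyl member, C5-C4 and C5-C3 are about equally far along.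

What charge sits on the alkyne carbons? The charge on C3 at the transition state of the ethyl member, -0.20 e, is more negative than that at the transition state of the methoxycarbonyloxy member, -0.16 e. On C4 the calculation has 0.02 e on C4 at the transition state of the methoxycarbonyloxy member and 0.04 e on C4 at the transition state of the ethyl member.

Where does the step end? The reaction energy in electronic energy between the separate, relaxed molecules of the two sides at ωB97M-V/def2-TZVP//B3LYP-D3(BJ)/def2-SVP in the gas phase for the methoxycarbonyloxy member, -69.2 kcal/mol, and that for the ethyl member, -68.8 kcal/mol, are about the same.

One check remains: how do the two barriers stand at the level that supplied the geometries? The barrier in electronic energy above the separated molecules at B3LYP-D3(BJ)/def2-SVP in the gas phase for the ethyl member, -3.1 kcal/mol, is lower than that for the methoxycarbonyloxy member, -1.9 kcal/mol.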